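Which groups sit on the reacting atoms? The parent case is drawn as `[CH2:4]=[N+:1]=[N-:9].COC[C:7]#[CH:5]>>COC[C:7]1=[CH:5][N:9]=[N:1][CH2:4]1`. Here C4, the carbon end of the diazo unit, carries two hydrogens besides N1. At the other end of that unit stands N9, with N1 between the two. The alkyne `[CH:5]#[C:7]COC` has a bare terminal carbon C5, and its inner carbon C7 carries the methoxymethyl group. Two bonds form, C4-C7 and N9-C5, so a ring of five atoms closes, and C4-N1 drops to a single bond and C5-C7 to a double bond.

What is changed? The second diazo partner is `CN(C)C(=O)[CH:4]=[N+:1]=[N-:9]`, and the alkyne stays as it was. One hydrogen on C4 gives way to a dimethylcarbamoyl group, and the full reaction is `CN(C)C(=O)[CH:4]=[N+:1]=[N-:9].COC[C:7]#[CH:5]>>COC[C:7]1=[CH:5][N:9]=[N:1][C@@H:4]1C(=O)N(C)C`. The group sits directly on an atom that gains a bond: its carbonyl carbon is joined to C4, the atom that forms C4-C7. Nothing else differs between the two reactions.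

What should such a group do to the barrier? The forecaster reasoned that the hydrogen member would be a strongly nucleophilic dipole with a high occupied orbital. It reasoned that the amide carbonyl would withdraw electron density from C4 and lower that orbital. The dipole would then be less nucleophilic toward an alkyne with no activating substituent. The forecaster thought that the carbonyl would stabilise the reactant by delocalising charge, and that part of this gain would be sacrificed at the transition state as the diazo unit bends. The forecaster expected the hydrogen member to have the lower barrier and put a figure on the gap.

Unless something else is named, barriers are counted from the separated molecules and given in electronic energy, in the gas phase, at ωB97M-V/def2-TZVP//B3LYP-D3(BJ)/def2-SVP. The blind forecast that the hydrogen member would have the lower barrier holds: the barrier in electronic energy above the separated molecules at ωB97M-V/def2-TZVP//B3LYP-D3(BJ)/def2-SVP in the gas phase for the dimethylcarbamoyl member, 18.3 kcal/mol, is higher than that for the hydrogen member, 16.0 kcal/mol. As to the size of the difference, the blind forecast of 4.0 kcal/mol for the gap by which the hydrogen member would lie below the other, both barriers taken in electronic energy above the separated molecules at ωB97M-V/def2-TZVP//B3LYP-D3(BJ)/def2-SVP in the gas phase, came out 1.7 kcal/mol too large, which counts as a hit. In the calculation, the barrier in electronic energy above the separated molecules at ωB97M-V/def2-TZVP//B3LYP-D3(BJ)/def2-SVP in the gas phase of the dimethylcarbamoyl member lies 2.3 kcal/mol above that of the hydrogen member.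

What do the two transition states look like? In each member the reacting atoms form a ring of five atoms, and in the dimethylcarbamoyl member the carbonyl group on C4 is s-trans. The group stands on C4. The bond to ask about is C4-C7, then N9-C5 at the other end of the diazo unit. By bond order is meant the Wiberg bond order in the IAO basis, at B3LYP-D3(BJ)/def2-SVP. The two members are about the same in the mean share of their change in bond order that the two forming bonds have made, the share of its change in bond order that C4-C7 has made, the share of its change in bond order that N9-C5 has made and the synchronicity, all at the transition state. On the position along the path, the transition state is early in both members.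

Where does the step end? Each member closes to its five-membered ring, and in the second member C4 is a ring carbon that bears the dimethylcarbamoyl group. For the energy of the whole step, the reaction energy in electronic energy between the separate, relaxed molecules of the two sides at ωB97M-V/def2-TZVP//B3LYP-D3(BJ)/def2-SVP in the gas phase for the hydrogen member, -57.3 kcal/mol, is lower than that for the dimethylcarbamoyl member, -53.1 kcal/mol.

What remains of the difference at the level used for the geometries? The barrier in electronic energy above the separated molecules at B3LYP-D3(BJ)/def2-SVP in the gas phase for the hydrogen member, 12.7 kcal/mol, and that for the dimethylcarbamoyl member, 12.7 kcal/mol, are about the same.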